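`C[C@@H](C1OCCO1)[CH:4]=[O+:2][BH-:7](C)C`

H7-C4 has to be made and B7-H7 has to be broken in the step as drawn, `C[C@@H](C1OCCO1)[CH:4]=[O+:2][BH-:7](C)C>>C[C@@H](C1OCCO1)[CH2:4][O:2][B:7](C)C`. Without labels, the two ends are `C[BH-](C)[O+]=C[C@@H](C)C1OCCO1` and `CB(C)OC[C@@H](C)C1OCCO1`. On the left, B7 carries two methyl groups and H7, and it is bonded to O2; B7 bears a formal negative charge and O2 a formal positive charge. O2 is joined to C4 by a double bond, and C4 also holds one hydrogen atom and one carbon neighbour. That neighbour is a stereocentre with a methyl group and a five-membered ring containing two oxygen atoms. On the right, the former H7 is bonded to C4, which now holds two hydrogen atoms, and C4-O2 drops to a single bond. O2 links C4 to B7, B7 keeps its two methyl groups, and neither atom bears a formal charge. The stereocentre and the ring appear unchanged on both sides of the arrow. H7 is the one atom that changes its partner, passing from B7 to C4. C4 and B7 keep O2 as a common neighbour on both sides. The arrow joins one species to one species, with B7, O2 and C4 in the same chain throughout.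

As drawn, from left to right, this step is a hydride shift from boron to carbon in the Lewis adduct of a borane and a carbonyl compound.

Two conventions apply from here on. Unless something else is named, an energy here is an electronic energy at B3LYP-D3(BJ)/def2-SVP in the gas phase, and a barrier is counted from the minimum at the reactant end of the path. Bond orders are Wiberg bond orders in the IAO basis.

Between these two structures, where on the path does the transition state lie? The transition state comes at 20% of the stretch of the path in which the bonds change. How far have the bond changes come at that saddle point? Judged by how far the bond changes have come at the transition state, 13% on average (under 40% early, over 60% late), the transition state is early; the per cent of the stretch says where it lies on the way, which is another measure. How high does the path climb to reach it? The step faces a barrier of 13.5 kcal/mol in electronic energy above the minimum at the reactant end of the path at B3LYP-D3(BJ)/def2-SVP in the gas phase. Beside it stands a barrier of 12.5 kcal/mol in electronic energy above the minimum at the reactant end of the path at ωB97M-V/def2-TZVP//B3LYP-D3(BJ)/def2-SVP in the gas phase. Along the path the bonds change in one stage.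

The atom to watch along the path is H7, with its bonds to B7 and C4. 25% into the stretch of the path in which the bonds change, the electronic energy at B3LYP-D3(BJ)/def2-SVP in the gas phase stands at 13.4 kcal/mol above the minimum at the reactant end of the path; H7-C4 is 1.87 Å long (bond order 0.13), B7-H7 is 1.27 Å long (0.76). Where do H7-C4 and B7-H7 stand at a point nearer the close of that stretch? 96% into that stretch the energy stands at -21.8 kcal/mol; H7-C4 is 1.12 Å long (bond order 0.87), B7-H7 is 1.93 Å long (0.05). At 96% of that stretch the path is not yet at its end: the energy there lies 24.7 kcal/mol above the minimum at the product end of the path. The calculation gives a reaction energy of -46.5 kcal/mol in electronic energy between the minima at the two ends of the path at B3LYP-D3(BJ)/def2-SVP in the gas phase.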